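We begin with what sits on the reacting atoms in `C/[N:9]=[N+:1](\C)[N-:3]c1ccccc1Cl.Br[C:2]#[CH:8]>>C[N:9]1[N:1](C)[N:3](c2ccccc2Cl)[C:2](Br)=[CH:8]1`. N3 carries the formal negative charge and a phenyl ring with a chlorine ortho to the nitrogen. N1, the central nitrogen, carries the formal positive charge and a methyl group. N9 carries a methyl group and is double-bonded to N1. On the other partner, C2 bears the bromine and C8 bears a hydrogen, with a triple bond between them. Two bonds form, N9-C8 and N3-C2, and the product holds a five-membered ring. N9-N1 drops to a single bond, and C8-C2 drops to a double bond.

As drawn, from left to right, this step is a 1,3-dipolar cycloaddition of an azimine to an alkyne.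

The forecaster reasoned that the aryl ring would spread some negative charge away from N3 and weaken it as a nucleophile. It also thought that a low-lying empty orbital on the bromine-bearing alkyne would help. The forecaster expected a distortion cost for bending the dipole into the geometry of the addition. It reasoned that two new sigma bonds in a ring would replace a triple bond and a charge-separated dipole. It also expected the loss of charge separation to add driving force.

So how high is the climb? Unless something else is named, an energy here is an electronic energy at ωB97M-V/def2-TZVP on geometries from B3LYP-D3(BJ)/def2-SVP in the gas phase, and a barrier is counted from the separated molecules. For this saddle point the calculation finds a barrier in electronic energy above the separated molecules at ωB97M-V/def2-TZVP//B3LYP-D3(BJ)/def2-SVP in the gas phase that comes to 21.5 kcal/mol. The blind forecast of 18.0 kcal/mol for the barrier in electronic energy above the separated molecules at ωB97M-V/def2-TZVP//B3LYP-D3(BJ)/def2-SVP in the gas phase lies 3.5 kcal/mol under the calculated value.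

Now we go through the kinds of energy on the board. Zero-point energy takes us to a barrier in electronic energy with zero-point energy above the separated molecules at ωB97M-V/def2-TZVP//B3LYP-D3(BJ)/def2-SVP in the gas phase that comes to 22.0 kcal/mol. The next line is a barrier in enthalpy above the separated molecules at ωB97M-V/def2-TZVP//B3LYP-D3(BJ)/def2-SVP in the gas phase that comes to 21.4 kcal/mol. Free energy then brings a barrier in free energy (harmonic, 1 atm) above the separated molecules at ωB97M-V/def2-TZVP//B3LYP-D3(BJ)/def2-SVP in the gas phase that comes to 34.3 kcal/mol. With the low modes handled apart, we write a barrier in free energy (low modes after Grimme, 1 atm) above the separated molecules at ωB97M-V/def2-TZVP//B3LYP-D3(BJ)/def2-SVP in the gas phase that comes to 34.6 kcal/mol. A standard state for dissolved molecules fixes a reference concentration in place of a reference pressure. On that reference we have a barrier in free energy (harmonic, 1 M) above the separated molecules at ωB97M-V/def2-TZVP//B3LYP-D3(BJ)/def2-SVP in the gas phase that comes to 32.4 kcal/mol. Its low-mode counterpart is a barrier in free energy (low modes after Grimme, 1 M) above the separated molecules at ωB97M-V/def2-TZVP//B3LYP-D3(BJ)/def2-SVP in the gas phase that comes to 32.7 kcal/mol.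

Next we keep the geometries and change the method. On the geometries optimised at B3LYP-D3(BJ)/def2-SVP, the saddle point's and those of the minima on both sides, the barrier in electronic energy above the separated molecules in the gas phase comes to 17.5 kcal/mol at B3LYP-D3(BJ)/def2-SVP, 17.4 kcal/mol at B3LYP-D3(BJ)/6-31G(d), 21.2 kcal/mol at B3LYP-D3(BJ)/def2-TZVP, 19.9 kcal/mol at M06-2X/6-31G(d) and 21.5 kcal/mol at ωB97M-V/def2-TZVP. We take the shifts one at a time. First, set against B3LYP-D3(BJ)/def2-SVP, B3LYP-D3(BJ)/6-31G(d)//B3LYP-D3(BJ)/def2-SVP moves the barrier, counted from the separated molecules, by 0.1 kcal/mol, which counts as about the same, both in electronic energy in the gas phase. Next, set against B3LYP-D3(BJ)/def2-SVP, B3LYP-D3(BJ)/def2-TZVP//B3LYP-D3(BJ)/def2-SVP raises the barrier, counted from the separated molecules, by 3.7 kcal/mol, both in electronic energy in the gas phase. Then, set against B3LYP-D3(BJ)/def2-SVP, M06-2X/6-31G(d)//B3LYP-D3(BJ)/def2-SVP raises the barrier, counted from the separated molecules, by 2.4 kcal/mol, both in electronic energy in the gas phase.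

Where does the step lead? The path ends with a -54.2 kcal/mol reaction energy in electronic energy between the minima at the two ends of the path at ωB97M-V/def2-TZVP//B3LYP-D3(BJ)/def2-SVP in the gas phase. We also note a -51.2 kcal/mol reaction energy in electronic energy between the minima at the two ends of the path at B3LYP-D3(BJ)/def2-SVP in the gas phase. The two sides give a -59.3 kcal/mol reaction energy in electronic energy between the separate, relaxed molecules of the two sides at ωB97M-V/def2-TZVP//B3LYP-D3(BJ)/def2-SVP in the gas phase. The blind forecast of -52.0 kcal/mol for the reaction energy in electronic energy between the separate, relaxed molecules of the two sides at ωB97M-V/def2-TZVP//B3LYP-D3(BJ)/def2-SVP in the gas phase lies 7.3 kcal/mol over the calculated value.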